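`C/[CH:8]=[S+:2]/[O-:9].CC(C)(C)[C:1]#[CH:3]>>CC(C)(C)[C:1]1=[CH:3][O:9][S:2][C@@H:8]1C`

`N#CC/[CH:8]=[S+:2]/[O-:9].CC(C)(C)[C:1]#[CH:3]>>CC(C)(C)[C:1]1=[CH:3][O:9][S:2][C@@H:8]1CC#N`

The pair shown is made of two reactions of a single class: from left to right as drawn, a 1,3-dipolar cycloaddition of a sulfine (a thiocarbonyl oxide) to an alkyne each time.

One swap separates the pair: C8 carries a methyl group in the methyl member and a cyanomethyl group in the cyanomethyl member. Left-hand side of each reaction: two separate molecules. One is the sulfine, with C8 double-bonded to S2 and S2 bonded to O9; the positive formal charge stands on S2, the negative one on O9. The other is the alkyne, with C1 triple-bonded to C3, a tert-butyl group on C1 and a hydrogen on C3.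

Right-hand side of each: one neutral molecule, a five-membered ring running C1, C3, O9, S2, C8 and back to C1. Same bond changes in both members. New on the right are C8-C1 and O9-C3. C8-S2 drops to a single bond, and C1-C3 drops to a double bond. No pair of atoms bonded on the left-hand side comes apart.

Where the swapped group sits: directly on C8, one of the atoms whose bonds change, on both sides. On the left C8 is the sulfine carbon; on the right it is the ring carbon bonded to C1 and S2. In the cyanomethyl member a methylene carbon stands between C8 and the cyano group.

The four reaction energies are electronic energies, computed at B3LYP-D3(BJ)/def2-SVP; in the solvent model no structure is relaxed again: reactants and products stand as optimised in the gas phase; a difference of 1.0 kcal/mol or less is too close to call; above that, the lower reaction energy is the more negative or less positive one; a reaction energy is, for both members, the difference between the separate, relaxed molecules of the two sides, left-hand side subtracted from right-hand side.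

In the gas phase the reaction energy of the methyl member is -60.9 kcal/mol and that of the cyanomethyl member -65.4 kcal/mol: a difference of 4.5 kcal/mol, and the cyanomethyl member lies lower.

In a conductor-like polarizable continuum model of toluene the methyl member shows a reaction energy of -58.3 kcal/mol, the cyanomethyl member one of -63.3 kcal/mol; the difference comes to 5.0 kcal/mol, and the lower value belongs to the cyanomethyl member.

On paper, the cyanomethyl member's reaction forwards and the methyl member's backwards add up to an exchange, whose energy is the cyanomethyl member's reaction energy less the methyl member's.

Putting the conductor-like model of toluene in place of the gas phase shifts the methyl member's reaction energy by +2.6 kcal/mol and the cyanomethyl member's by +2.1 kcal/mol; that takes the difference from -4.5 kcal/mol to -5.0 kcal/mol: a change of 0.5 kcal/mol.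

Within the class (566 counted pairs from 461 reactions), 0.3 kcal/mol is the median size of a difference's change, 2.5 kcal/mol that of a reaction energy's shift; in eight pairs out of ten the change is 0.5 kcal/mol or less; for the 435 pairs that can be ranked in the gas phase, the ranking in the conductor-like model of toluene is the same in 422, reversed in none and too close to call in 13; that count includes this pair.

For one more pair from the class, the difference in the gas phase serves as the estimate in the conductor-like model of toluene, to within 0.5 kcal/mol eight times out of ten; the lower member stays the lower in 422 of 435 pairs that can be ranked; the 0.3 kcal/mol of a difference compares with 2.5 kcal/mol for a reaction energy on its own: at least double; what is measured is the change of medium, not the error of the continuum model.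

In this pair the difference changes by 0.5 kcal/mol, within the rule's 0.5 kcal/mol; the ranking is the same both times: the cyanomethyl member lies lower in the gas phase and in the conductor-like model of toluene.

How often such an estimate holds was counted on some computed cases of the class; for further cases it may hold less often.

A basis as small as def2-SVP describes oxidised sulfur poorly. On the same geometries the more reliable ωB97M-V/def2-TZVP gives gas-phase reaction energies of -48.0 kcal/mol for the methyl member and -52.5 kcal/mol for the cyanomethyl member.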